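The bonds that have to be made and broken carry their atom labels in the reaction `COC(=O)N[c:1]1nc[cH:4][n:9][n:7]1.c1cncc([C:5]#[CH:3])c1>>COC(=O)N[c:1]1nc[cH:4][cH:3][c:5]1-c1cccnc1.[N:9]#[N:7]`. As drawn, from left to right, this step is a Diels-Alder reaction of a triazine or pyridazine with an alkyne in which dinitrogen leaves in the same kinetic step. From the saddle point the path followed at this level leads down to the aromatic ring and dinitrogen and passes the bicyclic adduct's geometry without stopping at a minimum.

The ring of `COC(=O)N[c:1]1nc[cH:4][n:9][n:7]1` has six atoms, three of them nitrogen: C1, an unlabelled nitrogen, an unlabelled carbon bearing hydrogen, C4, N9 and N7 stand in that sequence. N7 and N9 are bonded to each other, and C1 and C4 stand opposite each other across the ring, with C1 bonded to N7 and C4 bonded to N9. C1 bears a methyl carbamate group through the carbamate nitrogen, and C4 bears a hydrogen. The partner `[CH:3]#[C:5]c1cccnc1` is a pyridine with an ethynyl group on a ring carbon meta to the ring nitrogen. The alkyne carbon C5 is bonded to that ring carbon, and the terminal alkyne carbon C3 bears a hydrogen. Two bonds form: C1-C5 joins the carbon with the carbamate group to the alkyne carbon with the pyridine ring, and C4-C3 joins the two carbons that bear hydrogen. Two bonds break, C1-N7 and N9-C4, and N7 and N9 leave as dinitrogen, `N#N`, with a triple bond between them. New in `COC(=O)N[c:1]1nc[cH:4][cH:3][c:5]1-c1cccnc1` is a six-membered pyridine ring of C1, C5, C3, C4 and the two unlabelled ring atoms; C5-C3 is a ring bond there, C5 bears the pyridine ring of the alkyne, and C3 and C4 bear one hydrogen each.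

Both barriers count from the separated molecules, at B3LYP-D3(BJ)/def2-SVP in the gas phase, with geometries and harmonic frequencies of that level; in this class two molecules meet at the saddle point. Vibrations keep half a quantum each even at absolute zero: the zero-point energy; its change on the way to the saddle point goes into the barrier. For this step the calculation gives 14.0 kcal/mol in electronic energy and 15.0 kcal/mol with zero-point energy: its correction is +1.0 kcal/mol. 296 steps counted for the class: a median correction of +0.8 kcal/mol, four in five between +0.5 kcal/mol and +1.1 kcal/mol; this step's correction lies inside that range. With 0.8 kcal/mol added, the electronic barrier met the barrier with zero-point energy within 0.3 kcal/mol in at least four of five counted steps; the same serves for a further step of the class. Applied here the rule yields 14.8 kcal/mol, the calculation 15.0 kcal/mol; that leaves 0.2 kcal/mol, which is inside the margin.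

How often such an estimate holds was counted on some computed cases of the class; for further cases it may hold less often.

With the geometries unchanged, a better level, ωB97M-V/def2-TZVP, gives this step an electronic barrier of 23.0 kcal/mol.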